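In `CC[N+:8](=[CH2:2])[O-:5].C/[N:3]=[CH:9]/CC(F)F>>CC[N:8]1[CH2:2][N:3](C)[C@H:9](CC(F)F)[O:5]1`, an ethyl group stands on N8 and a methyl group on N3, while C9 carries one hydrogen and a difluoroethyl group with both fluorines on its outer carbon. As drawn, from left to right, this step is a 1,3-dipolar cycloaddition of a nitrone to an imine. The nitrone `[CH2:2]=[N+:8]([O-:5])CC` has C2 as a methylene end, double-bonded to N8. N8 bears the formal positive charge, and O5, the oxygen bonded to it, bears the formal negative charge. The imine `C/[N:3]=[CH:9]/CC(F)F` has its double bond between N3 and C9. The nitrone brings C2, N8 and O5 to the new skeleton, and the imine brings N3 and C9. Two bonds form: C2-N3 joins the methylene carbon to the imine nitrogen, and O5-C9 joins the oxygen to the imine carbon. C2-N8 drops to a single bond, and N3-C9 also drops to a single bond. The product `CC[N:8]1[CH2:2][N:3](C)[C@H:9](CC(F)F)[O:5]1` is a ring of five atoms, running N8, C2, N3, C9, O5, and it carries no formal charges. C9 is a stereocentre in the product, drawn with a defined configuration. No structure was relaxed in a solvent model: each such model acts on the gas-phase geometries as they are; the zero of every barrier is the separated molecules; every barrier here is an electronic energy at B3LYP-D3(BJ)/def2-SVP. This step has a barrier of 9.7 kcal/mol in the gas phase and one of 11.4 kcal/mol in a conductor-like polarizable continuum model of toluene; the shift with the change of medium is +1.7 kcal/mol. Among the steps counted for the class, 63 in all, the median of the shifts is +1.9 kcal/mol, and +1.2 kcal/mol to +2.5 kcal/mol is the span of eight in ten; this step, itself counted, lies within that span. With a further step of the class in view, the class's rule gives that step's barrier in the conductor-like model of toluene as the one in the gas phase plus 1.9 kcal/mol, plus or minus 0.7 kcal/mol, the span's greatest distance from the median; the margin tells how well the one medium's barrier can stand in for the other's, nothing on the continuum model's accuracy. Carried out on this step, the rule gives 9.7 kcal/mol plus 1.9 kcal/mol, that is 11.6 kcal/mol; computed in the conductor-like model of toluene, the barrier is 11.4 kcal/mol, and that leaves 0.2 kcal/mol, inside the margin; without the 1.9 kcal/mol of the rule the gap is 1.7 kcal/mol. The transition state computed for this step is the exo one.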